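`COC(=O)[C:8]1=[C:7](c2ccccc2)[CH2:9][C:6](=O)[O:3][CH2:2]1`

I start with the groups. A phenyl group sits on C7 and the ester group sits on C8, and these two carbons share the ring double bond. C9 and C2 are methylene carbons, one beside each of them. C6 carries a carbonyl oxygen and is joined to the ring oxygen O3. I count the ring: C8, C7, C9, C6, O3, C2, six atoms. Here is the step as drawn: `COC(=O)[C:8]1=[C:7](c2ccccc2)[CH2:9][C:6](=O)[O:3][CH2:2]1>>COC(=O)[C:8]([C:7](c1ccccc1)=[CH2:9])=[CH2:2].O=[C:6]=[O:3]`.

Now I read off what has to change. C9-C6 breaks. C2-O3 breaks. C9-C7 rises to a double bond and C8-C2 rises to a double bond. O3-C6 gains double-bond character, and C7-C8 drops to a single bond. O3 and C6, with its carbonyl oxygen, depart as carbon dioxide. The four carbons C2, C8, C7 and C9 remain as a chain, still with their phenyl and ester groups.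

The step drawn here, read from left to right, is a retro-hetero-Diels-Alder loss of carbon dioxide from a 3,6-dihydro-2-pyranone to a diene.

I need to fix the footing now. The saddle point and the minima on both sides were optimised at B3LYP-D3(BJ)/def2-SVP, and every other level here is a single point on those geometries. How high is the barrier at that level? What reaction energy comes with it? How far do these numbers differ from level to level?

The level is B3LYP-D3(BJ)/def2-SVP in the gas phase and the energies are given in electronic energy, unless something else is named; a barrier is counted from the reactant at its lowest located minimum.

I begin at the level of the geometry, where the calculation gives a barrier of 38.8 kcal/mol in electronic energy above the reactant at its lowest located minimum at B3LYP-D3(BJ)/def2-SVP in the gas phase. For the two sides it finds a 4.1 kcal/mol reaction energy in electronic energy between the separate, relaxed molecules of the two sides at B3LYP-D3(BJ)/def2-SVP in the gas phase.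

I take the next functional now, with its two basis sets. The saddle point stands at a barrier of 45.0 kcal/mol in electronic energy above the reactant at its lowest located minimum at M06-2X/6-311+G(d,p)//B3LYP-D3(BJ)/def2-SVP in the gas phase. The two sides come out at a 2.5 kcal/mol reaction energy in electronic energy between the separate, relaxed molecules of the two sides at M06-2X/6-311+G(d,p)//B3LYP-D3(BJ)/def2-SVP in the gas phase. What is the shift against the geometry's own level? In electronic energy in the gas phase, the change from B3LYP-D3(BJ)/def2-SVP to M06-2X/6-311+G(d,p)//B3LYP-D3(BJ)/def2-SVP raises the barrier, counted from the reactant at its lowest located minimum, by 6.2 kcal/mol.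

I keep that functional and change the basis set. This single point yields a barrier of 45.9 kcal/mol in electronic energy above the reactant at its lowest located minimum at M06-2X/def2-TZVP//B3LYP-D3(BJ)/def2-SVP in the gas phase. For the two sides I note a 2.3 kcal/mol reaction energy in electronic energy between the separate, relaxed molecules of the two sides at M06-2X/def2-TZVP//B3LYP-D3(BJ)/def2-SVP in the gas phase. I check the shift again. In electronic energy in the gas phase, the change from B3LYP-D3(BJ)/def2-SVP to M06-2X/def2-TZVP//B3LYP-D3(BJ)/def2-SVP raises the barrier, counted from the reactant at its lowest located minimum, by 7.1 kcal/mol.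

One level remains. Its single point on the saddle point and the minima comes to a barrier of 41.9 kcal/mol in electronic energy above the reactant at its lowest located minimum at PBE0-D3(BJ)/def2-TZVP//B3LYP-D3(BJ)/def2-SVP in the gas phase. The two sides stand at a 6.3 kcal/mol reaction energy in electronic energy between the separate, relaxed molecules of the two sides at PBE0-D3(BJ)/def2-TZVP//B3LYP-D3(BJ)/def2-SVP in the gas phase. I finish with its shift. In electronic energy in the gas phase, the change from B3LYP-D3(BJ)/def2-SVP to PBE0-D3(BJ)/def2-TZVP//B3LYP-D3(BJ)/def2-SVP raises the barrier, counted from the reactant at its lowest located minimum, by 3.1 kcal/mol.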